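Do the two new bonds of this step form one after the other, or in the same stage? Start from the drawing, and keep your eye on the labels. Here is the step: `CC(C)/[CH:3]=[S+:7]/[O-:9].COC(=O)O[CH:2]=[CH2:1]>>COC(=O)O[C@@H:2]1[C@@H:3](C(C)C)[S:7][O:9][CH2:1]1`. As drawn, from left to right, this step is a 1,3-dipolar cycloaddition of a sulfine (a thiocarbonyl oxide) to an alkene. This sulfine has two forms, and this step starts from the one with the larger group on carbon across from the oxygen; its barrier and reaction energy count from that form alone. You will want names for the two molecules: partner A is `CC(C)/[CH:3]=[S+:7]/[O-:9]`, which bears C3, S7 and O9, and partner B is `[CH2:1]=[CH:2]OC(=O)OC`, which bears C1 and C2.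

Now read the drawing. What does partner A bring? C3 carries an isopropyl group and one hydrogen, and it is double-bonded to S7. S7 bears the formal positive charge, and O9, joined to it, the formal negative one. What does partner B bring? C2 carries the methoxycarbonyloxy group through its oxygen, and C1 is a methylene end, double-bonded to C2. Which bonds have to form? Two: C3-C2 and O9-C1. C3-S7 drops to a single bond, and so does C2-C1. In the product both formal charges are gone, and you count a ring of five atoms.

So you carry two questions to the saddle point. Does one new bond run ahead of the other? And what does each partner pay to get into shape?

At the saddle point the reacting atoms form a ring of five atoms, and this transition state is exo. Its geometry has lengths of 2.24 Å for C3-C2 and 2.06 Å for O9-C1 at the transition state. For comparison, take C3-C2 at 1.55 Å at the product end of the path and O9-C1 at 1.41 Å. To measure progress you need a convention: by bond order is meant the Wiberg bond order in the IAO basis, by charge the IAO charge, at B3LYP-D3(BJ)/def2-SVP. Which new bond has come further, then? The bond order of C3-C2 at the transition state, 0.37, and that of O9-C1, 0.38, are about the same. O9-C1 and C3-C2 are about equally far along at the transition state, and the two forming bonds have made 38% of their change in bond order on average at the transition state. The saddle point is early. Along the path O9-C1 and C3-C2 change together, and along the path the bonds change in one stage. And the bonds inside the partners? The saddle point has C3-S7 with a bond order of 1.32 at the transition state, C2-C1 with a bond order of 1.49 and S7-O9 with a bond order of 1.12.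

How high is the climb? For the energies, note that unless something else is named, an energy here is an electronic energy at PBE0-D3(BJ)/def2-TZVP on geometries from B3LYP-D3(BJ)/def2-SVP in the gas phase and a barrier is counted from the complex of the two partners. The calculation gives a 23.4 kcal/mol barrier in electronic energy above the complex of the two partners at PBE0-D3(BJ)/def2-TZVP//B3LYP-D3(BJ)/def2-SVP in the gas phase. What does each partner pay? The electronic distortion energy of partner B at B3LYP-D3(BJ)/def2-SVP in the gas phase, 9.1 kcal/mol, is smaller than that of partner A, 15.0 kcal/mol. The 15.0 kcal/mol of electronic energy to distort partner A, the 9.1 kcal/mol of electronic energy to distort partner B and the electronic interaction energy of -13.3 kcal/mol between them add up to the barrier of 10.8 kcal/mol in electronic energy above the separated molecules at B3LYP-D3(BJ)/def2-SVP in the gas phase. And where does the step end? It ends with a reaction energy that comes to -30.8 kcal/mol in electronic energy between the minima at the two ends of the path at PBE0-D3(BJ)/def2-TZVP//B3LYP-D3(BJ)/def2-SVP in the gas phase.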